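Bonds to make and break, read off `C[N-:3][N+:4]#[C:9]c1ccc([N+](=O)[O-])cc1.[CH2:1]=[O:7]>>C[N:3]1[N:4]=[C:9](c2ccc([N+](=O)[O-])cc2)[O:7][CH2:1]1`: C9-O7 and N3-C1 are the two to make, and the bonds that give something up are C9-N4 and O7-C1. The step drawn here, read from left to right, is a 1,3-dipolar cycloaddition of a nitrile imine to a carbonyl group. Left side: two molecules. The nitrile imine is an open chain running N3, N4, C9, with a negative formal charge on N3, a positive one on N4 and a triple bond drawn for C9-N4. N3 carries a methyl group. C9 carries a phenyl ring with a nitro group para to the point of attachment. The partner is formaldehyde, with C1 and O7 joined by a double bond and two hydrogens on C1. Right side: one molecule, a five-membered ring made of N3, N4, C9, O7 and C1. The orientation is fixed by the labels: the carbonyl oxygen O7 ends up on the nitrile imine's carbon C9, and the carbonyl carbon C1 on the nitrogen N3 that held the negative charge. O7-C1 drops to a single bond. C9-N4 is drawn as a double bond on this side. The formal charges on N3 and N4 are absent from the ring as drawn. No bond is lost outright: every atom pair joined on the left is still joined on the right. Both reaction energies are differences between the separate, relaxed molecules of the two sides, product side less reactant side; throughout this class two molecules become one; everything here is at B3LYP-D3(BJ)/def2-SVP in the gas phase, the geometries and harmonic frequencies too. For this step the calculation gives a reaction energy of -59.7 kcal/mol in electronic energy and of -53.5 kcal/mol with zero-point energy: its correction is +6.2 kcal/mol. Joining two molecules into one turns part of their free motion into vibrations; each vibration holds zero-point energy even at absolute zero, and the product side carries more of that energy. Whatever the class, over 22,029 computed steps in which two molecules become one, the largest with 28 non-hydrogen atoms, the middle one of the corrections is +4.5 kcal/mol; four in five stay between +3.4 kcal/mol and +5.6 kcal/mol; so a step of no known class is estimated by its electronic reaction energy plus 4.5 kcal/mol, with 1.1 kcal/mol as the margin. That margin comes from the classes counted, most of them cycloadditions, and holds less often outside them. Within the class, over 67 counted steps, the correction has its median at +5.2 kcal/mol; +4.2 kcal/mol to +6.3 kcal/mol holds four of five; this step lies inside that range. On a further step of the class the estimate of the reaction energy with zero-point energy is its electronic reaction energy plus 5.2 kcal/mol, give or take 1.1 kcal/mol (how far that range reaches from its median); what the margin covers is the correction's spread, not the error of a reaction energy. On this step, by the count of molecules alone, -59.7 kcal/mol plus 4.5 kcal/mol gives -55.2 kcal/mol, 1.7 kcal/mol from the computed -53.5 kcal/mol: outside the count's margin of 1.1 kcal/mol. With the class known, -59.7 kcal/mol plus 5.2 kcal/mol comes to -54.5 kcal/mol, which leaves 1.0 kcal/mol to the computed -53.5 kcal/mol, inside the class's margin of 1.1 kcal/mol; here the class's rule comes nearer.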